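Student: How high is the barrier when `C/[N:3]=[N:4]/[CH:5]=[C:2]=O` closes to `CN1N=CC1=O`, and what does the transition state look like?

Tutor: Let me begin with what somebody thought who saw only the structures. The forecaster pictured the lone pair on N3 attacking the ketene carbon C2 within the same molecule. It reasoned that the ketene carbon should take up such an attack readily, which should make the closure cheaper. Against that, the forecaster argued that the small ring with its nitrogen-nitrogen bond would be costly to build. It thought that the open chain's conjugation would be given up on closing, and it thought that the methyl group on N3 would help only slightly. The forecaster concluded that the barrier should come out high for a ring closure within one molecule. The forecaster assumed that the product would be weakly favoured at best, and it inferred that the transition state should look like the product. To the forecaster the ring should be largely made there, and the new bond should already be fairly short.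

Now read the drawn structures yourself. The chain runs from the methyl group through N3, N4 and C5 to C2, which carries the oxygen. In the product N3 is joined to C2, so a ring of four atoms closes. N3-C2 forms. N4-N3 drops to a single bond, C5-N4 rises to a double bond, and C5-C2 drops to a single bond.

On to the calculation, and the new bond is the place to start. The optimised saddle point has N3-C2 at 1.87 Å at the transition state, and the ring of the product has N3-C2 at 1.43 Å at the product end of the path. The blind forecast of 1.85 Å for N3-C2 at the transition state came out 0.02 Å too short, which counts as a hit.

Next comes the question of how far the bonds have come. A word on definitions: the bond orders are of Wiberg's kind, in the IAO basis and the charges are IAO charges. The saddle point shows an N3-C2 bond order of 0.53 at the transition state, and N3-C2 stands at 48% of its change in bond order. Around the ring one finds a C5-C2 bond order of 1.22, a C5-N4 bond order of 1.38 and an N4-N3 bond order of 1.48. As to the course of the closure, the path runs in one stage. On the position of the saddle point along the path, the blind forecast that the transition state would be late does not hold: the saddle point is central.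

Your question about the height remains. A convention is needed for it: energies are given in electronic energy at B3LYP-D3(BJ)/def2-SVP in the gas phase, unless something else is named, and a barrier is counted from the minimum at the reactant end of the path. Between the open chain and the ring the calculation finds a reaction energy in electronic energy between the minima at the two ends of the path at B3LYP-D3(BJ)/def2-SVP in the gas phase that comes to 1.3 kcal/mol. The closure itself has a barrier in electronic energy above the minimum at the reactant end of the path at B3LYP-D3(BJ)/def2-SVP in the gas phase that comes to 14.0 kcal/mol. Here the blind forecast of 28.0 kcal/mol for the barrier in electronic energy above the minimum at the reactant end of the path at B3LYP-D3(BJ)/def2-SVP in the gas phase came out 14.0 kcal/mol too high.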